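Bonds to account for in `O=[C:5]=[C:7](Cl)Cl.CC[C:2]#[C:4]C1OCCO1>>CC[C:2]1=[C:4](C2OCCO2)[C:5](=O)[C:7]1(Cl)Cl`: C7-C2 forms and C5-C4 forms, the two new ones. C7-C5 drops to a single bond. C4-C2 is drawn triple on the left and double on the right. C7 carries both chlorines, C5 carries the oxygen, C2 carries the ethyl group, and C4 carries the ring with two oxygens. The ethyl group and that ring stay as drawn on both sides. The product holds a new four-membered ring with a ketone in it and both chlorines on one ring carbon. In the product the ethyl-bearing C2 is bonded to the dichloro carbon C7, and C4 to the carbonyl carbon C5.

The step drawn here, read from left to right, is a [2+2] cycloaddition of a ketene with an alkyne to a cyclobutenone.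

Open points for later me: how high is the barrier of this step? From which zero is it counted, and how much does that choice move the number? What happens to it when only the method changes on the same geometries? Where does the step end up?

Before any energy, the convention: what follows is electronic energy at ωB97M-V/def2-TZVP on geometries from B3LYP-D3(BJ)/def2-SVP in the gas phase, with each barrier counted from the separated molecules, wherever nothing else is named. The saddle point of this step comes with a barrier of 9.7 kcal/mol above the separated molecules, in electronic energy at ωB97M-V/def2-TZVP//B3LYP-D3(BJ)/def2-SVP in the gas phase.

The two partners also form a complex at the reactant end of the path, and that minimum is a starting point of its own. The same saddle point then stands at a barrier of 15.9 kcal/mol above the complex of the two partners, in electronic energy at ωB97M-V/def2-TZVP//B3LYP-D3(BJ)/def2-SVP in the gas phase. How far apart are those two zeros on the geometry's own method? Counted from the complex of the two partners the barrier in electronic energy at B3LYP-D3(BJ)/def2-SVP in the gas phase is 10.4 kcal/mol higher than counted from the separated molecules. One caution: in a basis of this size each partner borrows the other's basis functions once the two are close, which lowers the complex and the transition state by a few kcal/mol against the separated molecules (basis-set superposition).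

Second point: what becomes of the barrier when only the method changes? On the geometries optimised at B3LYP-D3(BJ)/def2-SVP, the saddle point's and those of the minima on both sides, the barrier in electronic energy above the separated molecules in the gas phase comes to 3.2 kcal/mol at B3LYP-D3(BJ)/def2-SVP, 12.9 kcal/mol at B3LYP/6-31G(d), 10.1 kcal/mol at M06-2X/def2-TZVP, 8.7 kcal/mol at ωB97X-D/6-311+G(d,p) and 9.7 kcal/mol at ωB97M-V/def2-TZVP. Now each method against the geometry's own, one at a time. First comparison: in electronic energy in the gas phase, the change from B3LYP-D3(BJ)/def2-SVP to B3LYP/6-31G(d)//B3LYP-D3(BJ)/def2-SVP raises the barrier, counted from the separated molecules, by 9.7 kcal/mol. Second comparison: in electronic energy in the gas phase, the change from B3LYP-D3(BJ)/def2-SVP to M06-2X/def2-TZVP//B3LYP-D3(BJ)/def2-SVP raises the barrier, counted from the separated molecules, by 6.9 kcal/mol. Third comparison: in electronic energy in the gas phase, the change from B3LYP-D3(BJ)/def2-SVP to ωB97X-D/6-311+G(d,p)//B3LYP-D3(BJ)/def2-SVP raises the barrier, counted from the separated molecules, by 5.5 kcal/mol.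

Last point: where does the step lead? The step has a reaction energy that comes to -52.0 kcal/mol between the minima at the two ends of the path, in electronic energy at B3LYP-D3(BJ)/def2-SVP in the gas phase. It also has a reaction energy that comes to -52.5 kcal/mol between the minima at the two ends of the path, in electronic energy at ωB97M-V/def2-TZVP//B3LYP-D3(BJ)/def2-SVP in the gas phase.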